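Two new bonds have to be made in `N#C[C:5]1=[CH:9][CH:2]=[CH:6]C1.COC[C:3](C)=[S:4]>>COC[C@@:3]1(C)[C@@H:6]2C[C@@:5](C#N)([CH:9]=[CH:2]2)[S:4]1`: C6-C3 and C5-S4. C3-S4 drops to a single bond, as do C6-C2 and C9-C5, while C2-C9 rises to a double bond. The step drawn here, read from left to right, is a hetero-Diels-Alder reaction of a diene with a thiocarbonyl compound. C5 and C6 are the two ends of the diene in the five-membered ring of `N#C[C:5]1=[CH:9][CH:2]=[CH:6]C1`, and C5 carries the cyano group. C3 and S4 are the thiocarbonyl pair of `COC[C:3](C)=[S:4]`, and C3 carries a methyl group and the methoxymethyl group. The ring methylene group joins C5 and C6 on both sides of the equation and ends up as a bridge in `COC[C@]1(C)S[C@]2(C#N)C=C[C@H]1C2`.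

The saddle point and the minima on both sides were optimised at B3LYP-D3(BJ)/def2-SVP, and every other level is a single point on those geometries. At the saddle point the reacting atoms form a ring of six atoms, and the transition state is the endo one. How high does this saddle point stand above the separated molecules, and how far does that number differ from level to level? What reaction energy goes with it at each level?

What follows is electronic energy at B3LYP-D3(BJ)/def2-SVP in the gas phase, with each barrier counted from the separated molecules, wherever nothing else is named. The step then has a 3.7 kcal/mol barrier above the separated molecules, in electronic energy at B3LYP-D3(BJ)/def2-SVP in the gas phase. A different basis set on the same functional gives a 4.2 kcal/mol barrier above the separated molecules, in electronic energy at B3LYP-D3(BJ)/6-31G(d)//B3LYP-D3(BJ)/def2-SVP in the gas phase. The next question concerns a second functional, in the basis set of the geometry's own level. A single point of that kind gives a 1.9 kcal/mol barrier above the separated molecules, in electronic energy at PBE0-D3(BJ)/def2-SVP//B3LYP-D3(BJ)/def2-SVP in the gas phase. The step also has an 8.3 kcal/mol barrier above the complex of the two partners, in electronic energy at PBE0-D3(BJ)/def2-SVP//B3LYP-D3(BJ)/def2-SVP in the gas phase. One caution: in a basis of this size each partner borrows the other's basis functions once the two are close, which lowers the complex and the transition state by a few kcal/mol against the separated molecules (basis-set superposition). The basis set is the next thing to change. The second functional in a new basis set gives a 5.8 kcal/mol barrier above the separated molecules, in electronic energy at PBE0-D3(BJ)/def2-TZVP//B3LYP-D3(BJ)/def2-SVP in the gas phase. A third functional in that same basis set gives a 9.6 kcal/mol barrier above the separated molecules, in electronic energy at ωB97M-V/def2-TZVP//B3LYP-D3(BJ)/def2-SVP in the gas phase.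

Now the reaction energies, taken in the same sequence of levels. The geometry's own level comes with a reaction energy of -22.1 kcal/mol between the separate, relaxed molecules of the two sides, in electronic energy at B3LYP-D3(BJ)/def2-SVP in the gas phase. The different basis set on the same functional gives a reaction energy of -21.2 kcal/mol between the separate, relaxed molecules of the two sides, in electronic energy at B3LYP-D3(BJ)/6-31G(d)//B3LYP-D3(BJ)/def2-SVP in the gas phase. For the second functional, the two basis sets give a reaction energy of -30.6 kcal/mol between the separate, relaxed molecules of the two sides, in electronic energy at PBE0-D3(BJ)/def2-SVP//B3LYP-D3(BJ)/def2-SVP in the gas phase and a reaction energy of -26.3 kcal/mol between the separate, relaxed molecules of the two sides, in electronic energy at PBE0-D3(BJ)/def2-TZVP//B3LYP-D3(BJ)/def2-SVP in the gas phase. The third functional gives a reaction energy of -26.4 kcal/mol between the separate, relaxed molecules of the two sides, in electronic energy at ωB97M-V/def2-TZVP//B3LYP-D3(BJ)/def2-SVP in the gas phase.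

What remains is the size of each shift in the barrier against the geometry's own level. The basis set comes up for the same functional: from B3LYP-D3(BJ)/def2-SVP to B3LYP-D3(BJ)/6-31G(d)//B3LYP-D3(BJ)/def2-SVP the barrier, counted from the separated molecules, moves by 0.5 kcal/mol: the two values count as about the same; both barriers are in electronic energy in the gas phase. For the second functional in the same basis set, from B3LYP-D3(BJ)/def2-SVP to PBE0-D3(BJ)/def2-SVP//B3LYP-D3(BJ)/def2-SVP the barrier, counted from the separated molecules, falls by 1.8 kcal/mol; both barriers are in electronic energy in the gas phase. With functional and basis set both changed, from B3LYP-D3(BJ)/def2-SVP to PBE0-D3(BJ)/def2-TZVP//B3LYP-D3(BJ)/def2-SVP the barrier, counted from the separated molecules, rises by 2.1 kcal/mol; both barriers are in electronic energy in the gas phase. The third functional closes the series: from B3LYP-D3(BJ)/def2-SVP to ωB97M-V/def2-TZVP//B3LYP-D3(BJ)/def2-SVP the barrier, counted from the separated molecules, rises by 5.9 kcal/mol; both barriers are in electronic energy in the gas phase.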